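Notes on one step, drawn with its labels: `O=C/[CH:8]=[CH:2]\[O:6][CH2:5][C:3]#[CH:9]>>O=C[C@@H:8]([CH:9]=[C:3]=[CH2:5])[CH:2]=[O:6]`.

At first sight the forecaster thought of one cyclic array of six atoms. Here is the drawing, read for myself. O6 joins C2 of the vinyl unit to C5, the methylene carbon of the propargyl unit. C8 is the other vinyl carbon and bears the formyl group. C3 and C9 are the alkyne carbons, with C9 at the terminus. On the right, C8 is bonded to C9 and O6 has lost C5. C8 now carries two formyl groups, one of them made from C2 and O6, and C9, C3 and C5 make up the allene. Drawn bond changes: C8-C9 forms, O6-C5 breaks, C2-O6 and C5-C3 rise to double bonds, C3-C9 drops to a double bond and C8-C2 drops to a single bond.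

As drawn, from left to right, this step is a propargyl Claisen-type [3,3]-sigmatropic rearrangement to an allene.

The forecaster judged that the formyl group on C8 would matter in two opposing ways. It reasoned that conjugation through the C8-C2 double bond to O6 would stabilise the starting material and would by itself raise the barrier. It argued that the oxygen-bearing fragment would take on partial charge at the transition state, and that the formyl group would accommodate that charge well. The forecaster expected the two effects to largely cancel. That should leave the barrier near where it would stand with no such group. The forecaster reasoned that the alkyne end C9 would be a poorer partner than an alkene end, and that the guess should go up on that account.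

For the geometry the forecaster pictured a dissociative six-membered ring. The breaking O6-C5 bond should already be long, and the forming C8-C9 bond should be longer still. The forecaster reasoned that the formyl group on C8 would push the structure slightly toward the dissociative side. Overall the transition state was expected to sit midway along the path, and it should resemble neither end.

Now the calculation. The level is ωB97M-V/def2-TZVP//B3LYP-D3(BJ)/def2-SVP in the gas phase and the energies are given in free energy (low modes after Grimme, 1 M), unless something else is named; a barrier is counted from the minimum at the reactant end of the path. The calculation gives a barrier of 30.5 kcal/mol in free energy (low modes after Grimme, 1 M) above the minimum at the reactant end of the path at ωB97M-V/def2-TZVP//B3LYP-D3(BJ)/def2-SVP in the gas phase. The blind forecast of 31.0 kcal/mol for the barrier in free energy (low modes after Grimme, 1 M) above the minimum at the reactant end of the path at ωB97M-V/def2-TZVP//B3LYP-D3(BJ)/def2-SVP in the gas phase lies 0.5 kcal/mol over the calculated value and counts as a hit. Next in my notes stands a reaction energy in free energy (low modes after Grimme, 1 M) between the minima at the two ends of the path at ωB97M-V/def2-TZVP//B3LYP-D3(BJ)/def2-SVP in the gas phase that comes to -18.2 kcal/mol.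

Then the saddle point. The reacting atoms form a ring of six atoms, and the shape is s-trans: the non-reacting carbonyl group on C8 has its oxygen on the side of its bond to C8 away from the double bond C8-C2. The optimised structure has a single imaginary frequency of 498i cm-1, and the path runs in one stage. Of the stretching of the two forming and breaking bonds in the imaginary mode, O6-C5 makes up 57%.

On to the lengths. The carbon-oxygen bond that has to go shows O6-C5 measuring 1.43 Å at the reactant end of the path and O6-C5 measuring 1.83 Å at the transition state. The forecast of 2.00 Å for O6-C5 is 0.17 Å longer than the calculated value. The new carbon-carbon bond ends up with C8-C9 measuring 1.52 Å at the product end of the path, against C8-C9 measuring 2.23 Å at the transition state. The forecast of 2.30 Å for C8-C9 is 0.07 Å longer than the calculated value and counts as a hit.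

Last question: how far have the bonds come at the saddle point? For this, the bond orders are of Wiberg's kind, in the IAO basis and the charges are IAO charges, at B3LYP-D3(BJ)/def2-SVP. The two bonds that define the step show a C8-C9 bond order of 0.30 at the transition state and an O6-C5 bond order of 0.49. The part of the ring from the vinyl unit has a C2-O6 bond order of 1.39 and a C8-C2 bond order of 1.43. The part from the propargyl unit has a C5-C3 bond order of 1.37 and a C3-C9 bond order of 2.44. C8-C9 stands at 30% of its change in bond order, and O6-C5 stands at 47% of its change in bond order. On average the two forming and breaking bonds stand at 39% of their change in bond order. The blind forecast that the transition state would be central does not hold: this is an early transition state.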